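In `COC[C:4](=[CH2:7])[CH2:2][O:3][C:9](SC)=[S:8]>>COC[C:4]([CH2:7][S:8][C:9](SC)=[O:3])=[CH2:2]`, a methoxymethyl group sits on C4 and a methylthio group on C9. The step drawn here, read from left to right, is a concerted [3,3] rearrangement of an O-allylic thiono compound to the S-allylic thiolo compound. The reactant `[CH2:7]=[C:4](COC)[CH2:2][O:3][C:9](=[S:8])SC` is an open-chain molecule in which six reacting atoms lie in a row: the methylene carbon C7, double-bonded to C4; then the methylene carbon C2; the oxygen O3, singly bonded to C2 and to C9; the thiocarbonyl carbon C9; and its sulfur S8, which carries no further group. In the step, S8-C7 forms and O3-C2 breaks. C9-O3 rises to a double bond and S8-C9 drops to a single bond. C2-C4 rises to a double bond and C4-C7 drops to a single bond. In the product `[CH2:2]=[C:4](COC)[CH2:7][S:8][C:9](=[O:3])SC`, C9 is a carbonyl carbon bearing O3 and two sulfur atoms, S8 and that of the methylthio group. S8 links C9 to C7, and C2 is the terminal methylene carbon of the new alkene.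

Geometries from B3LYP-D3(BJ)/def2-SVP; on them electronic energies in the gas phase, barriers from the reactant at its lowest located minimum. At B3LYP-D3(BJ)/def2-SVP this step's barrier is 26.2 kcal/mol, at B3LYP-D3(BJ)/def2-TZVP 23.6 kcal/mol: a move by -2.6 kcal/mol. Among the 201 steps of its class computed alike the median move is -1.4 kcal/mol; between -2.1 kcal/mol and -0.8 kcal/mol lie eight of ten: this step lies under the lower end of that span. Take the barrier at B3LYP-D3(BJ)/def2-SVP of a next step computed alike and add the median of its class; the barrier at B3LYP-D3(BJ)/def2-TZVP should lie within 0.7 kcal/mol of that: of the steps counted, eight of ten or more bear that out. Taken as it is, this step's barrier at B3LYP-D3(BJ)/def2-SVP misses the one at B3LYP-D3(BJ)/def2-TZVP by 2.6 kcal/mol; once the median is added the distance is 1.2 kcal/mol (the sum: 24.8 kcal/mol): outside the allowance. This step is one of the 201 steps counted.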